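Take the structures as drawn: `c1cc(ccc1)[C@@H]1[C@H](CN([C@@H](C(=O)O)C2CCCCC2)C1)CN1CCC(CC1)n1c2c(nc1)ccc[n:4]2.c1cc([CH2:3][Br:8])ccc1F>>C([C@@H]1[C@H](CN(C1)[C@@H](C(O)=O)C1CCCCC1)c1ccccc1)N1CCC(n2cnc3c2[n+:4](ccc3)[CH2:3]c2ccc(cc2)F)CC1.[Br-:8]`. In the substrate, N4 is the nitrogen of the six-membered ring of a fused bicycle. Its neighbours are a ring carbon bearing hydrogen and a fusion carbon, and that fusion carbon carries the nitrogen of the five-membered ring, which in turn bears a piperidine ring. In the fluorobenzyl bromide, C3 is a methylene carbon carrying Br8 and a para-fluorophenyl ring. Across the arrow, N4-C3 forms and C3-Br8 breaks. In the product N4 carries a formal positive charge, and Br8 stands as a bromide anion. In kind, the step is a halide displacement at carbon by the ring nitrogen of a pyridine-type heteroarene.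

What has to be known before anyone quotes a barrier for this saddle point? Which kind of energy is meant? From which zero is it counted? Does the answer change with either choice?

A height needs a convention: gas-phase electronic energy is meant, measured from the separate molecules, where nothing else is named. The source of both geometries and energies is OrbMol v2, a neural network potential. On that convention the step faces a barrier of 19.0 kcal/mol, in electronic energy, above the separate molecules. The path started from a single starting conformer.

The careful reader then asks for the free energy, and for what its treatment of low modes means. After Grimme, each vibration's entropy lies between that of a harmonic oscillator and that of a free rotor, closer to the rotor the softer the vibration, while zero-point energy and enthalpy stay harmonic. On this footing the step faces a barrier of 36.1 kcal/mol, in free energy (Grimme's treatment of low modes, at 298 K and 1 atm), above the isolated molecules. The barrier measured from the separate molecules goes up by 17.1 kcal/mol as free energy is used instead of electronic energy.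

One question remains open: where does the count begin? Two partners offer two zeros, and each has to be named. Counted the other way, the saddle point carries a barrier of 30.6 kcal/mol, in electronic energy, above the partners' complex. Counting from the complex of the two partners instead of the separated molecules puts 11.6 kcal/mol on the electronic barrier. And in free energy? The saddle point then carries a barrier of 31.8 kcal/mol, in free energy, above the two partners' complex. The potential was trained to match ωB97M-V/def2-TZVPD.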